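In `COc1cccc([C:2]([CH:8]=[CH2:6])=[N+:1]=[N-:9])c1>>COc1cccc([C:2]2=[CH:8][CH2:6][N:9]=[N:1]2)c1`, the diazo carbon C2 carries two groups: an aryl ring with a methoxy group meta to its point of attachment, and a vinyl group. As drawn, from left to right, this step is a 1,5-electrocyclisation of a vinyldiazo compound to a 3H-pyrazole. The reactant holds an open chain of five atoms, running from the methylene end C6 through C8 and C2 to N1 and N9. C6 bears two hydrogens, C8 bears one, and C2 bears none. N1 carries a formal positive charge and the terminal atom N9 a formal negative charge; the product carries no formal charges. The new bond C6-N9 joins the two ends of the chain and closes a ring of five atoms. C6-C8 drops to a single bond, and C8-C2 rises to a double bond. The carbon-nitrogen bond at C2 is drawn double in the reactant and single in the product. Barriers are told in electronic energy, at B3LYP-D3(BJ)/def2-SVP; the zero of every barrier is the reactant at its lowest located minimum; every structure stays as optimised in the gas phase; a solvent model changes the energy alone. In a conductor-like polarizable continuum model of acetonitrile this step's barrier is 23.4 kcal/mol; in the SMD (solvation model based on density) continuum model of acetonitrile it is 22.8 kcal/mol: the change of model shifts the barrier by -0.6 kcal/mol. Among the steps counted for the class, 97 in all, eight of ten shifts lie from -0.7 kcal/mol to -0.3 kcal/mol, around a median of -0.6 kcal/mol; this step belongs to those counted and lies within that span. As for a further step of this class, its barrier in the conductor-like model of acetonitrile less 0.6 kcal/mol stands for the one in the SMD model of acetonitrile, plus or minus 0.3 kcal/mol, the farthest that the span runs from its median; what the margin covers is the shift's spread among the counted steps, not a model's error. For the step at hand, 23.4 kcal/mol less 0.6 kcal/mol gives 22.8 kcal/mol, the very value computed in the SMD model of acetonitrile, to the tenth; the barrier in the conductor-like model of acetonitrile, left as it is, lies 0.6 kcal/mol from the value computed in the SMD model of acetonitrile.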